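Start with what you can read off the drawing, `CC[C:8](=[O:2])/[C:4](c1ccoc1)=[C:7](/C)[O:5][C:9](C)=O>>CC/[C:8]([O:2][C:9](C)=O)=[C:4](\c1ccoc1)[C:7](C)=[O:5]`. On the left, C8 carries an ethyl group and the carbonyl oxygen O2. Its neighbour C4 bears a furan ring. The next carbon, C7, carries a methyl group and O5, and O5 is capped by an acetyl group whose carbonyl carbon is C9.

What has to happen? O2-C9 forms and O5-C9 breaks, so the acetyl group passes from O5 to O2. What else changes in the drawing? C8-C4 rises to a double bond and C7-O5 rises to a double bond. O2-C8 drops to a single bond, and C4-C7 drops to a single bond. As drawn, from left to right, this step is a 1,5-shift of an acyl group between the two oxygens of an enol ester of a 1,3-dicarbonyl compound.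

The saddle point and the minima on both sides were optimised at B3LYP-D3(BJ)/def2-SVP in gas phase, and every other level you meet today is a single point on those geometries. So you have two questions to keep in mind. How high is the barrier to this shift, and how far does that number differ from level to level? And what energy lies between the two sides?

For all that comes next, the level is B3LYP-D3(BJ)/def2-SVP in the gas phase and the energies are given in electronic energy, unless something else is named; a barrier is counted from the reactant at its lowest located minimum. How high, then, is the saddle point? In the calculation, keeping the structures of the saddle point and of the minima on both sides as B3LYP-D3(BJ)/def2-SVP gave them, the barrier in electronic energy above the reactant at its lowest located minimum in the gas phase is 12.2 kcal/mol at B3LYP-D3(BJ)/def2-SVP, 12.5 kcal/mol at B3LYP/def2-SVP, 11.4 kcal/mol at B3LYP-D3(BJ)/6-31G(d), 11.9 kcal/mol at B3LYP-D3(BJ)/def2-TZVP, 12.0 kcal/mol at PBE0-D3(BJ)/def2-SVP and 13.8 kcal/mol at ωB97X-D/6-311+G(d,p).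

Now the two sides of the step. For the level of the geometry, the calculation has a reaction energy of 0.1 kcal/mol in electronic energy between the separate, relaxed molecules of the two sides at B3LYP-D3(BJ)/def2-SVP in the gas phase. Beside it stands a reaction energy of 1.1 kcal/mol in electronic energy between the separate, relaxed molecules of the two sides at B3LYP/def2-SVP//B3LYP-D3(BJ)/def2-SVP in the gas phase. Two further basis sets bring a reaction energy of -0.2 kcal/mol in electronic energy between the separate, relaxed molecules of the two sides at B3LYP-D3(BJ)/6-31G(d)//B3LYP-D3(BJ)/def2-SVP in the gas phase and a reaction energy of 0.0 kcal/mol in electronic energy between the separate, relaxed molecules of the two sides at B3LYP-D3(BJ)/def2-TZVP//B3LYP-D3(BJ)/def2-SVP in the gas phase. The last pair is a reaction energy of 0.5 kcal/mol in electronic energy between the separate, relaxed molecules of the two sides at PBE0-D3(BJ)/def2-SVP//B3LYP-D3(BJ)/def2-SVP in the gas phase and a reaction energy of 0.0 kcal/mol in electronic energy between the separate, relaxed molecules of the two sides at ωB97X-D/6-311+G(d,p)//B3LYP-D3(BJ)/def2-SVP in the gas phase.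

Back to the barrier, and take the shifts in the same order, each one against the level of the geometry. What does the dispersion term do here? At B3LYP-D3(BJ)/def2-SVP, in electronic energy, the D3(BJ) dispersion term moves the barrier, counted from the reactant at its lowest located minimum, by 0.3 kcal/mol, which counts as about the same. And a change of basis set? Set against B3LYP-D3(BJ)/def2-SVP, B3LYP-D3(BJ)/6-31G(d)//B3LYP-D3(BJ)/def2-SVP moves the barrier, counted from the reactant at its lowest located minimum, by 0.8 kcal/mol, which counts as about the same, both in electronic energy in the gas phase. For the other basis set, set against B3LYP-D3(BJ)/def2-SVP, B3LYP-D3(BJ)/def2-TZVP//B3LYP-D3(BJ)/def2-SVP moves the barrier, counted from the reactant at its lowest located minimum, by 0.3 kcal/mol, which counts as about the same, both in electronic energy in the gas phase. Two levels are left, and you take them one at a time. Turn to the next one: set against B3LYP-D3(BJ)/def2-SVP, PBE0-D3(BJ)/def2-SVP//B3LYP-D3(BJ)/def2-SVP moves the barrier, counted from the reactant at its lowest located minimum, by 0.2 kcal/mol, which counts as about the same, both in electronic energy in the gas phase. And the last? Set against B3LYP-D3(BJ)/def2-SVP, ωB97X-D/6-311+G(d,p)//B3LYP-D3(BJ)/def2-SVP raises the barrier, counted from the reactant at its lowest located minimum, by 1.6 kcal/mol, both in electronic energy in the gas phase.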